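Bonds to make and break, by label, in `Fc1ccccc1[NH2+:3][BH3-:5].O=[C:2]=[O:1]>>Fc1ccccc1[NH:3][BH2:5].O=[CH:2][OH:1]`: H3-O1 and H5-C2 form, H3-N3 and B5-H5 break. That is two bonds made and two broken, and all four involve just two hydrogens, H3 and H5.

Go through the left side atom by atom. Take `[BH3-:5][NH2+:3]c1ccccc1F` first: N3 carries the fluorophenyl ring, H3, a second hydrogen and B5, and it has the formal plus charge. B5 carries H5, two further hydrogens and N3, and it has the formal minus charge. The partner `O=[C:2]=[O:1]` is plain carbon dioxide, with C2 in the middle and double bonds to O1 and to the unlabelled oxygen.

Now the transfer as drawn. H3 starts on N3 and ends on O1. H5 starts on B5 and ends on C2. The two hydrogens leave neighbouring atoms of the boron-nitrogen molecule and land on neighbouring atoms of carbon dioxide. C2 ends up bearing the former H5, O1 and the unlabelled oxygen, and C2-O1 drops to a single bond. The other carbon-oxygen bond stays double as drawn. That makes formic acid, `O=[CH:2][OH:1]`, with the former H3 on O1.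

On the other side of the arrow, `[BH2:5][NH:3]c1ccccc1F` keeps one hydrogen on N3 and two on B5, and neither atom has a formal charge. B5-N3 is drawn as a single bond on both sides, so the drawing alone says nothing about it. The six-membered carbon ring stands unchanged on both sides, with its fluorine on the carbon next to the one bearing N3, and it holds no labelled atom. All of this is one step, passing through one saddle point. How high is that saddle point?

No structure was relaxed in a solvent: each number there rests on single points at the gas-phase geometries and is set against the gas phase; energies are electronic, at B3LYP-D3(BJ)/def2-SVP, the barrier counted from the complex of the two partners; 0.5 kcal/mol or less counts as about the same. The calculation gives this step a barrier of 20.9 kcal/mol in the gas phase. The conductor-like model raises the barrier by 1.9 kcal/mol in acetonitrile and raises it by 1.0 kcal/mol in toluene. SMD raises the barrier by 2.2 kcal/mol in acetonitrile and raises it by 0.4 kcal/mol in toluene: the second counts as about the same as in the gas phase. The two continuum models part most for toluene: SMD gives a barrier 0.6 kcal/mol lower than the conductor-like model. By charge is meant the IAO charge. The named atoms are N3, B5, H3 and H5 of the boron-nitrogen molecule and C2 and O1 of carbon dioxide, and at them H3-N3 and B5-H5 break, H3-O1 and H5-C2 form, and C2-O1 drops to a single bond. Signs aside, the named atoms bear 0.25 e less charge at the transition state than at the reactant end of the path. Take 100 steps computed alike whose named atoms bear over 0.10 e less charge, signs aside, at the transition state: acetonitrile in the conductor-like model lowers the barrier in 31 of them, leaves it about the same in 35 and raises it in 34; this step is among the 34 with the higher barrier; in SMD acetonitrile raises this step's barrier.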